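`[CH2:9]=[O+:6][O-:8].COC(=O)[C:1](F)=[CH2:7]>>COC(=O)[C:1]1(F)[CH2:9][O:6][O:8][CH2:7]1`

`[CH2:9]=[O+:6][O-:8].COC(=O)[C:1](OC(C)=O)=[CH2:7]>>COC(=O)[C:1]1(OC(C)=O)[CH2:9][O:6][O:8][CH2:7]1`

One class holds both reactions shown: taken from left to right as drawn, either one is a 1,3-dipolar cycloaddition of a carbonyl oxide to an alkene.

Both reactions share one carbonyl oxide, with C9 as its methylene carbon, O6 as its middle oxygen and O8 as its end oxygen, and both alkenes carry a methoxycarbonyl group on C1. The left-hand sides of the fluoro member and the acetoxy member each hold this carbonyl oxide and, as a separate molecule, an alkene with its double bond between C1 and C7. Each right-hand side is one molecule, a five-membered ring of three carbon atoms and two adjacent oxygen atoms, with no formal charge. The ring runs from C1 through C9, O6, O8 and C7 back to C1. It contains two bonds absent from the left-hand side, C9-C1 and O8-C7. C9-O6 drops to a single bond, and C1-C7 drops to a single bond. The one group changed between the members stands on C1: a fluorine atom in the fluoro member, an acetoxy group attached through its ether oxygen in the acetoxy member. On both sides that group sits directly on C1, an atom whose bonds change: an alkene carbon on the left-hand side, a ring carbon on the right-hand side.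

Right-hand side less left-hand side, taken between the separate, relaxed molecules of the two sides: that is either member's reaction energy; which member has the lower, that is the more negative, reaction energy is said only for differences above 1.0 kcal/mol; the reaction energies compared are electronic ones, for the gas phase; at neither level is a structure relaxed again: reactants and products stand as optimised at B3LYP-D3(BJ)/def2-SVP.

The reaction energies at B3LYP-D3(BJ)/def2-SVP are -64.0 kcal/mol (the fluoro member) and -66.3 kcal/mol (the acetoxy member), so that the acetoxy member lies 2.3 kcal/mol lower.

The fluoro member has a reaction energy of -68.5 kcal/mol at ωB97M-V/def2-TZVP, the acetoxy member one of -70.8 kcal/mol; the acetoxy member's reaction energy is the lower of the two, by 2.3 kcal/mol.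

The difference, the acetoxy member's reaction energy less the fluoro member's, is what a formal exchange would cost or give: the acetoxy member's reaction forwards together with the fluoro member's backwards.

The shifts from B3LYP-D3(BJ)/def2-SVP to ωB97M-V/def2-TZVP are -4.5 kcal/mol (the fluoro member) and -4.5 kcal/mol (the acetoxy member); the difference is -2.3 kcal/mol both times: unchanged to the tenth.

Within the class (196 counted pairs from 175 reactions), by size, reaction energies shift by 4.2 kcal/mol in the median and differences change by 0.9 kcal/mol; eight in ten differences change by no more than 1.5 kcal/mol; 136 pairs can be ranked at B3LYP-D3(BJ)/def2-SVP, and at ωB97M-V/def2-TZVP the ranking is unchanged in 116, reversed in none and lost, as too close, in 20; this pair is part of that count.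

In the case of one more pair from this class, estimate the difference at ωB97M-V/def2-TZVP by the one at B3LYP-D3(BJ)/def2-SVP; eight times out of ten the two lie within 1.5 kcal/mol; of the 136 ranked pairs the ranking survives in 116; the 0.9 kcal/mol of a difference compares with 4.2 kcal/mol for a reaction energy on its own: at least double; agreement between the two settings is counted; the accuracy of either level is a separate matter.

In this pair the difference is the same to the tenth at both settings, within the rule's 1.5 kcal/mol; and the acetoxy member keeps the lower reaction energy from B3LYP-D3(BJ)/def2-SVP to ωB97M-V/def2-TZVP.

How often such an estimate holds was counted on some computed cases of the class; for further cases it may hold less often.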